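Let us put on the board what the forecaster could see, and what not. It could see the two reactants, `C[CH3:6]` and `CC(=O)[N:3]=[C:4]=N`, and the single product, `[H]/N=[C:4](/[NH:3]C(C)=O)[CH2:6]C`. It was told which bonds change. It saw no number of any calculation.

We read the drawn structures ourselves. C6-C4 forms and N3-H6 forms, while C6-H6 breaks. The double bond N3-C4 drops to a single bond. The reacting atoms C6, H6, N3 and C4 make a ring of four atoms at the transition state. N3 carries the acetyl group in the reactant and in the product.

Now the forecast. The forecaster reasoned that a four-centre addition of this kind would have poor orbital overlap. It reasoned that the alkane would offer neither acidity nor polarisation to help the hydrogen move. The acetyl group was expected to make C4 more electrophilic, but the forecaster thought that it would also make N3 a weaker base. The forecaster argued that the cumulene would have to bend at C4, and it expected a further cost from that. From all this a very high barrier was expected. For the geometry, the forecaster pictured H6 lying between C6 and N3. The ethyl carbon was expected to stand well away from C4, beyond a normal single-bond distance. The forecaster judged that a partly transferred hydrogen and a partly made carbon-carbon bond should give a central transition state.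

The energies are electronic energies at B3LYP-D3/TZVP in the gas phase, each side as the set optimised it, each molecule on its own: the energies and the saddle point come from the RGD1 data set, which assigned the saddle point to this reaction with a trained classifier and reports no path followed from it at a DFT level. Ours are the bond orders (Wiberg, IAO basis) and the IAO charges, at B3LYP-D3(BJ)/def2-SVP on the set's geometries.

We take the geometry of the four-membered ring before anything else. For the new carbon-carbon bond the optimised saddle point has C6-C4 at 1.99 Å at the transition state. On that distance, the forecast of 2.20 Å for C6-C4 came out 0.21 Å too long. We turn to the hydrogen and its new partner, where we find N3-H6 at 1.38 Å. The forecast of 1.35 Å for N3-H6 came out 0.03 Å too short, which counts as a hit. The bond that breaks completes the picture, with C6-H6 at 1.33 Å.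

How far has each bond come? In bond orders, C6-C4 stands at 45% of its change in bond order, and N3-H6 stands at 35% of its change in bond order. For the breaking bond, C6-H6 stands at 62% of its change in bond order. Between the two bonds to hydrogen, C6-H6 is further along than N3-H6 at the transition state. Over all of them, the three forming and breaking bonds have made 48% of their change in bond order on average at the transition state. As to the position of the saddle point, the blind forecast that the transition state would be central holds: this is a central transition state.

Now the energies. The two sides differ by a reaction energy of -23.7 kcal/mol. For the back reaction the data set has a reverse barrier of 96.8 kcal/mol above the product. In the forward direction we write on the board a barrier of 73.0 kcal/mol above the separate reactants. Regarding that height, the blind forecast of 82.0 kcal/mol for the barrier came out 9.0 kcal/mol too high.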